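`F[C:7](=[CH2:4])[N-:9][N+:1]#[C:3]c1ccccc1>>F[C:7]1=[N:9][N:1]=[C:3](c2ccccc2)[CH2:4]1`

`FC(F)[C:7](=[CH2:4])[N-:9][N+:1]#[C:3]c1ccccc1>>FC(F)[C:7]1=[N:9][N:1]=[C:3](c2ccccc2)[CH2:4]1`

Taken from left to right as drawn, the one reaction is a 1,5-electrocyclisation of an N-vinyl nitrile imine and so is the other.

Both reactions use the same five atoms, the chain C4, C7, N9, N1, C3, and in both that chain closes on itself. On the left-hand side of each stands an open-chain molecule: a methylene end, C4, double-bonded to C7, then C7 joined to N9, which carries the negative charge, then N9 joined to N1, which carries the positive charge, and N1 triple-bonded to C3, which bears the phenyl ring. On the right-hand side stands a neutral five-membered ring made of those five atoms. The right-hand side has one bond that the left-hand side has not: C3-C4, the new bond that closes the ring. No link between two atoms is gone. C7-C4 drops to a single bond, N9-C7 rises to a double bond, and C3-N1 goes from triple to double. One group separates the two reactions. The fluoro member has a fluorine on C7, the difluoromethyl member a difluoromethyl group on C7, attached through its carbon. On both sides of each reaction that group sits directly on C7, an atom whose bonds change, and next to C4, one end of the new bond.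

For both members the reaction energy is taken between the reactant and the product, each at its lowest located minimum, right-hand side less left-hand side; only the medium changes; the reaction energies stay electronic and at B3LYP-D3(BJ)/def2-SVP; the structures of reactants and products were optimised once, in the gas phase, and both media use them; a difference of 1.0 kcal/mol or less is too close to call; above that, the lower reaction energy is the more negative or less positive one.

In the gas phase the fluoro member shows a reaction energy of -36.8 kcal/mol, the difluoromethyl member one of -38.7 kcal/mol; the two differ by 1.9 kcal/mol, with the difluoromethyl member the lower.

The reaction energies in a conductor-like polarizable continuum model of acetonitrile are -40.7 kcal/mol (the fluoro member) and -41.7 kcal/mol (the difluoromethyl member): a difference of 1.0 kcal/mol, too close to call.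

Run the difluoromethyl member's reaction forwards and the fluoro member's backwards, on paper: the energy of that exchange is the difluoromethyl member's reaction energy less the fluoro member's.

The shifts from the gas phase to the conductor-like model of acetonitrile are -3.9 kcal/mol (the fluoro member) and -3.0 kcal/mol (the difluoromethyl member); the difference between the two changes by 0.9 kcal/mol, from -1.9 kcal/mol to -1.0 kcal/mol.

Within the class (86 counted pairs from 59 reactions), 0.5 kcal/mol is the median size of a difference's change, 3.5 kcal/mol that of a reaction energy's shift; in eight pairs out of ten the change is 1.0 kcal/mol or less; ranking is possible in the gas phase for 54 pairs: in the conductor-like model of acetonitrile the ranking comes out the same in 44, opposite in none, too close to call in 10; that count includes this pair.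

Given a further pair from this class, take the difference in the conductor-like model of acetonitrile to be its value in the gas phase: within 1.0 kcal/mol of that value eight times out of ten; in 44 of the 54 ranked pairs the lower member stays the same; the 0.5 kcal/mol of a difference compares with 3.5 kcal/mol for a reaction energy on its own: at least double; the 1.0 kcal/mol reflects how the differences scatter, not how accurate the continuum model is.

For this pair the rule is off by 0.9 kcal/mol, a miss within the 1.0 kcal/mol that covers eight pairs in ten; the difluoromethyl member lies lower in the gas phase, while in the conductor-like model of acetonitrile no lower member can be named.

How often such an estimate holds was counted on some computed cases of the class; for further cases it may hold less often.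

With the geometries unchanged, a better level, ωB97M-V/def2-TZVP, gives gas-phase reaction energies of -48.4 kcal/mol for the fluoro member and -50.5 kcal/mol for the difluoromethyl member.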